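`C[CH2:4][OH:6].COC(=O)OC[C:3](C)=[O:5]>>C[CH:4]=[O:6].COC(=O)OC[C@H:3](C)[OH:5]`

`C[CH2:4][OH:6].CC(C)OC[C:3](C)=[O:5]>>C[CH:4]=[O:6].CC(C)OC[C@H:3](C)[OH:5]`

Read from left to right, both reactions drawn here are of one class: each is an uncatalysed transfer of two hydrogens from an alcohol to a carbonyl group.

The single change between the two structures lies in the ketone: the methoxycarbonyloxy member carries a methoxycarbonyloxy group on the methylene carbon of `COC(=O)OC[C:3](C)=[O:5]`, and the isopropoxy member carries an isopropoxy group on the methylene carbon of `C[C:3](=[O:5])COC(C)C`. The alcohol is ethanol, `C[CH2:4][OH:6]`, in both members. Its C4 bears O6, a methyl group and H4, and O6 bears H6. In each ketone, C3 is double-bonded to O5 and also bears a methyl group and the methylene carbon. The changed group stands on none of the reacting atoms: it is attached through its oxygen to the methylene carbon, which is next to C3. In the same step, H4-C3 and H6-O5 form, while H4-C4 and O6-H6 break. C4-O6 rises to a double bond, and C3-O5 drops to a single bond. The ethanol gives acetaldehyde, `C[CH:4]=[O:6]`, in both members. The ketone gives a secondary alcohol, `COC(=O)OC[C@H:3](C)[OH:5]` in the methoxycarbonyloxy member and `CC(C)OC[C@H:3](C)[OH:5]` in the isopropoxy member, in which C3 bears the former H4 and O5 bears the former H6.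

Which barrier is the lower is said only for gaps over 1.0 kcal/mol; each structure is the one optimised in the gas phase, with the solvent model added by a single-point calculation; for either member a barrier is the height above the separated molecules; the kind of energy and the level stay the same throughout: electronic energy, at B3LYP-D3(BJ)/def2-SVP.

The methoxycarbonyloxy member comes to a barrier of 20.1 kcal/mol in the gas phase, the isopropoxy member to one of 18.8 kcal/mol; the gap is 1.3 kcal/mol, and the lower barrier is the isopropoxy member's.

For the methoxycarbonyloxy member the barrier in a conductor-like polarizable continuum model of toluene is 21.4 kcal/mol, for the isopropoxy member it is 20.2 kcal/mol: the two lie 1.2 kcal/mol apart, and the isopropoxy member has the lower barrier.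

Going from the gas phase to the conductor-like model of toluene, the barrier of the methoxycarbonyloxy member moves by +1.3 kcal/mol, that of the isopropoxy member by +1.4 kcal/mol; the isopropoxy member's barrier less the methoxycarbonyloxy member's makes a gap of -1.3 kcal/mol before the change and of -1.2 kcal/mol after, a move of 0.1 kcal/mol.

Over 250 counted pairs, made of 226 reactions of this class, the same change of medium moves a barrier by 1.4 kcal/mol in the median and a pair's gap by 0.2 kcal/mol, sizes without sign; eight of ten gaps move by 0.5 kcal/mol or less; where the gap is called in the gas phase, in 136 pairs, the order holds in the conductor-like model of toluene in 121, turns in none and is too close to call in 15; this pair is one of those counted.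

Where a further pair of the class comes in, what the gap is in the gas phase serves as the estimate in the conductor-like model of toluene, and eight of ten stay within 0.5 kcal/mol of that; a barrier by itself moves by 1.4 kcal/mol in the median, at least twice as far as a gap (0.2 kcal/mol); what is counted is what the change of medium does to a pair's gap, not the error of the continuum model.

This pair's gap moves by 0.1 kcal/mol, within the allowance of 0.5 kcal/mol; and the order stands: the lower barrier is the isopropoxy member's in the gas phase and in the conductor-like model of toluene.

How often such an estimate holds was counted on some computed cases of the class; for further cases it may hold less often.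

Outside that comparison, on the same geometries, the more reliable ωB97M-V/def2-TZVP gives gas-phase barriers of 28.9 kcal/mol for the methoxycarbonyloxy member and 27.9 kcal/mol for the isopropoxy member.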